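Student: Which bonds have to be made and broken in `C[C@@H:2]([CH:3]=[CH2:6])[O:5][C:4](C)=[CH2:1]>>C/[CH:2]=[CH:3]\[CH2:6][CH2:1][C:4](C)=[O:5]`, and what does the barrier of this step tell me about a next step of the same class?

Tutor: The bond to make is C1-C6, and the bond to break is O5-C2.

The step drawn here, read from left to right, is a Claisen-type [3,3]-sigmatropic rearrangement of an allyl vinyl or allyl aryl ether, sulfide or amine.

Let us go through the reactant atom by atom. It is an open-chain ether, and its oxygen, O5, is bonded to C2 and to C4. On one side of O5 stands C2, a stereocentre, which bears a hydrogen, a methyl group and C3. C3 bears one hydrogen and is double-bonded to C6, a methylene end. On the other side of O5 stands C4, which bears a methyl group and is double-bonded to C1, the other methylene end. The two atoms that have to meet, C1 and C6, each carry two hydrogens and no other group. The reactant as drawn holds no ring.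

At the saddle point, the reacting atoms C1, C4, O5, C2, C3 and C6 form a ring of six atoms, a chair.

The product is an open-chain ketone, and C1-C6 is its new bond, linking two methylene groups. C4-O5 rises to a double bond, and C1-C4 drops to a single bond, leaving C4 with its methyl group, the carbonyl oxygen O5 and C1. C2-C3 rises to a double bond, and C3-C6 drops to a single bond. C2 now bears its methyl group and one hydrogen and is no longer a stereocentre. As drawn, that methyl group and C6 stand on the same side of the new double bond.

Both barriers are electronic energies in the gas phase, counted from the reactant at its lowest located minimum, on geometries from B3LYP-D3(BJ)/def2-SVP.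

Between M06-2X/def2-TZVP and ωB97M-V/def2-TZVP this step's barrier moves by -0.6 kcal/mol: from 34.9 kcal/mol to 34.3 kcal/mol.

That move has a median of -1.1 kcal/mol in its class (2,091 steps computed alike) and runs from -1.6 kcal/mol to -0.2 kcal/mol in eight of ten: this step lies inside that span.

A next step of this class computed alike: its barrier at M06-2X/def2-TZVP plus the class's median, give or take 0.9 kcal/mol, is what to expect at ωB97M-V/def2-TZVP: it held in eight of ten or more of these steps.

For this step too the sum came within the allowance: 33.8 kcal/mol, 0.5 kcal/mol from its barrier at ωB97M-V/def2-TZVP.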